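Look at the bonds that have to change in `[c:1]1c(nc(N)[n+](c1N(C(NCCCC)=O)C[CH:8]=[CH2:3])[O-])N1CCCCC1>>c12N(C[C@H:8]([CH2:3])[c:1]2c(nc([n+]1[O-])N)N1CCCCC1)C(NCCCC)=O`: C8-C1 forms, no bond breaks, and C3-C8 drops to a single bond. As drawn, the step is a five-membered ring closure by an aryl radical on an allyl group.

What are these atoms? C1 belongs to the six-membered ring with two nitrogens, and in the reactant it carries the open valence and no hydrogen. C8 is the inner carbon of the allyl group, and C3 is its terminal methylene. What sits next to C1? On one side you find the ring carbon bearing the piperidine nitrogen, and on the other the ring carbon bearing the urea nitrogen. That urea nitrogen also holds the allyl group, and the ring nitrogen beside its carbon carries an oxygen, with formal charges of plus and minus. Count the atoms of the new ring in the product and you get five: two from the six-membered ring, the urea nitrogen, and two carbons of the allyl group. C3 stays outside that ring and is the radical centre in the product.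

So you have three questions. How far apart are C8 and C1 in the transition state? What has happened to the double bond there? How high is the climb?

For comparison, the allyl group has C3-C8 measuring 1.33 Å in the path's first minimum. The optimised saddle structure has a C8-C1 distance of 2.32 Å in the transition structure, with C3-C8 measuring 1.35 Å at the transition state. And the new ring? It has C8-C1 at 1.52 Å at the product end, with C3-C8 of length 1.48 Å in the path's last minimum.

Now the energies: the measure is gas-phase electronic energy, from the path's first minimum. The source of both energies and geometries is a neural network potential named OrbMol v2. How high is the climb, then? The calculation gives a barrier of 1.7 kcal/mol. And where does the step land? Next comes a reaction energy that comes to -33.1 kcal/mol between the path's two minima. The path started from a single starting conformer. The potential was fitted to ωB97M-V with def2-TZVPD.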